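What does this step build from its two molecules, and where does it stand among the steps of its class? On the left, `CC(C)(C)[C:3]#[N+:2][N-:4]C` carries a tert-butyl group on C3 and a methyl group on N4, and `[CH2:5]=[O:8]` carries two hydrogens on C5; on the right stands `CC(C)(C)[C:3]1=[N:2][N:4](C)[CH2:5][O:8]1`. As drawn, from left to right, this step is a 1,3-dipolar cycloaddition of a nitrile imine to a carbonyl group. The nitrile imine holds an open chain of three atoms, C3, N2 and N4, with a triple bond between C3 and N2, a formal positive charge on N2 and a formal negative charge on N4. The other molecule is formaldehyde, with a double bond between C5 and O8. The product is a single molecule with a five-membered ring and no formal charges. That ring holds C3, N2, N4, C5 and O8, in this order. Two bonds are new on the product side: C3-O8 and N4-C5. No bond is gone entirely in the drawing. In the same step, C3-N2 drops to a double bond and O8-C5 drops to a single bond. The two levels differ in how the energy is computed, not in the structures: the geometries are those of B3LYP-D3(BJ)/def2-SVP; a reaction energy is the difference between the separate, relaxed molecules of the two sides; the energies are electronic, in the gas phase. At B3LYP-D3(BJ)/def2-SVP this step's reaction energy is -59.8 kcal/mol; at B3LYP-D3(BJ)/def2-TZVP it is -53.5 kcal/mol: the reaction energy shifts by +6.3 kcal/mol. For this class (67 counted steps), shifts run from +5.2 kcal/mol to +7.9 kcal/mol in eight cases of ten, with a median of +6.4 kcal/mol; this step, one of those counted, lies inside that span. On a further step of the class, the estimate of the reaction energy at B3LYP-D3(BJ)/def2-TZVP is the value at B3LYP-D3(BJ)/def2-SVP plus 6.4 kcal/mol; 1.5 kcal/mol is the margin, as far as that span reaches from the median; what the margin covers is the shift's spread among the counted steps, not the error of either level. Worked on this step, -59.8 kcal/mol plus 6.4 kcal/mol makes -53.4 kcal/mol, against -53.5 kcal/mol at B3LYP-D3(BJ)/def2-TZVP, 0.1 kcal/mol away, inside the margin. This step's reaction energy is better taken from ωB97M-V/def2-TZVP, which on the same geometries gives -65.8 kcal/mol.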